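What could the forecaster see? It had the two structures, the bonds that change, the level and the medium, and it knew what was asked. No number of the calculation reached it. The reaction as drawn is `C/[N:3]=[N+:6](\C)[N-:9]C(=O)C(F)(F)F.C/[CH:1]=[CH:5]/CC#N>>C[N:3]1[N:6](C)[N:9](C(=O)C(F)(F)F)[C@H:1](C)[C@H:5]1CC#N`.

The step drawn here, read from left to right, is a 1,3-dipolar cycloaddition of an azimine to an alkene.

Partner A is `C/[N:3]=[N+:6](\C)[N-:9]C(=O)C(F)(F)F`, which bears N3, N6 and N9, and partner B is `C/[CH:1]=[CH:5]/CC#N`, which bears C1 and C5.

Which bonds have to change? In the product N3 is bonded to C5 and N9 to C1, so a five-membered ring of three nitrogens and two carbons closes. Two bonds form, N3-C5 and N9-C1. N3-N6 drops to a single bond, and so does C5-C1. On the ring, N3 and N6 each carry a methyl group and N9 carries the trifluoroacetyl group. C1 carries a methyl group and C5 the cyanomethyl group.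

Which of the forming bonds should be the shorter at the transition state? The forecaster reasoned that the trifluoroacetyl group would withdraw density from N9 and that N3 should be the more nucleophilic end. It expected attack of N3 on C5 to place incipient positive character on C1, where the methyl group could stabilize it, but this reasoning is mistaken, since attack by a nucleophile would place negative character there. The forecaster argued that the acyl group on N9 would add resistance to N9-C1. It expected N3-C5 to be the shorter of the two.

How high should the barrier be? The forecaster judged that the alkene would bring no conjugating activating group to the reaction. It reasoned that the dipole would lose some nucleophilicity to the trifluoroacetyl group. It expected partial loss of the amide-type delocalization at N9 to add to the cost. From these points the forecaster inferred a figure for the barrier.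

And the look of the transition state? The forecaster pictured a transition state central in character.

Now the forming bonds in the calculation, which locates a saddle point with a single imaginary frequency of 344i cm-1. The optimised structure has N3-C5 measuring 2.10 Å at the transition state. The forecast of 2.18 Å for N3-C5 came out 0.08 Å too long, which counts as a hit. The other new bond appears as N9-C1 measuring 2.09 Å. The forecast of 2.32 Å for N9-C1 came out 0.23 Å too long. N3-C5 at the transition state, 2.10 Å, and N9-C1, 2.09 Å, are about the same. In the finished ring the calculation has N3-C5 measuring 1.46 Å at the product end of the path and N9-C1 measuring 1.48 Å.

The charges are IAO charges and the bond orders are of Wiberg's kind, in the IAO basis, at B3LYP-D3(BJ)/def2-SVP. How far have the forming bonds come? The computed structure shows N3-C5 with a bond order of 0.42 at the transition state and N9-C1 with a bond order of 0.37. N3-C5 has made 42% of its change in bond order, and N9-C1 has made 39% of its change in bond order. The two forming bonds have made 41% of their change in bond order on average. The blind forecast that the transition state would be central holds: the transition state is central.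

Do the two forming bonds move as a pair? N3-C5 and N9-C1 are about equally far along at the transition state, with a synchronicity of 0.96 at the transition state. Along the path the bonds change in one stage, and along the path N3-C5 and N9-C1 change together. N3-C5 makes up 48% of the stretching of the two forming bonds in the imaginary mode, and N9-C1 makes up 52% of the stretching of the two forming bonds in the imaginary mode.

What goes on inside the partners? Within partner A the calculation shows N3-N6 with a bond order of 1.30 at the transition state and N6-N9 with a bond order of 1.18. Within partner B it shows C5-C1 with a bond order of 1.43. Charge moves as well: partner A has taken up 0.09 e of charge at the transition state, and partner B has given up 0.09 e of charge at the transition state.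

What does the step cost? Energies are given in electronic energy at ωB97M-V/def2-TZVP//B3LYP-D3(BJ)/def2-SVP in the gas phase, unless something else is named, and a barrier is counted from the complex of the two partners. Reshaping the partners has its price: the electronic distortion energy of partner B at B3LYP-D3(BJ)/def2-SVP in the gas phase, 12.2 kcal/mol, is smaller than that of partner A, 14.4 kcal/mol. Opposite that price stands an electronic interaction energy of -24.8 kcal/mol between the two distorted partners at the transition state at B3LYP-D3(BJ)/def2-SVP in the gas phase. The whole step comes with a reaction energy of -36.5 kcal/mol in electronic energy between the minima at the two ends of the path at ωB97M-V/def2-TZVP//B3LYP-D3(BJ)/def2-SVP in the gas phase. For the height of the saddle point, the calculation gives a barrier in electronic energy above the complex of the two partners at ωB97M-V/def2-TZVP//B3LYP-D3(BJ)/def2-SVP in the gas phase that comes to 17.9 kcal/mol. The blind forecast of 20.0 kcal/mol for the barrier in electronic energy above the complex of the two partners at ωB97M-V/def2-TZVP//B3LYP-D3(BJ)/def2-SVP in the gas phase came out 2.1 kcal/mol too high.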